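Which bonds have to be made and broken, named by their atom labels, in the step `N[CH:6](C[CH:4]=[O:7])[CH:9](O)[OH:8]>>O[CH:9]=[O:8].N[CH:6]1C[CH:4]1[OH:7]`?

A carbon-carbon bond forms, a hydrogen-oxygen bond forms, a carbon-carbon bond breaks, a hydrogen-oxygen bond breaks, a carbon-oxygen single bond becomes a double bond and a carbon-oxygen double bond becomes a single bond: this step and the other members of its class, steps that start from one molecule, taken from two public data sets and computed anew, share this pattern of bonds. Membership goes by the changing bonds and by which of them share an atom, not by what else the molecule bears; the largest member has 10 non-hydrogen atoms.

The bonds to make are C6-C4 and O7-H8, and the bonds to break are C9-C6 and O8-H8. The reactant, `N[CH:6](C[CH:4]=[O:7])[CH:9](O)[OH:8]`, is one open chain of four carbon atoms. At one end of the chain stands C4, the aldehyde carbon, which bears a hydrogen and is double-bonded to O7. At the other end stands C9, the carbon of a geminal diol, which bears a hydrogen and two hydroxyl groups; O8 with its H8 is one of these two groups. C6 is bonded to C9 and bears the amino group and a hydrogen, and an unlabelled methylene links C6 to C4. At the saddle point the reacting atoms form a ring of six atoms: C6, C4, O7, H8, O8 and C9, joined in that sequence. Two molecules result. In formic acid, `[O:8]=[CH:9]O`, C9-O8 rises to a double bond, and C9 now bears its hydrogen and the other hydroxyl group. In `N[CH:6]1C[CH:4]1[OH:7]`, C6-C4 closes a three-membered carbon ring with the methylene. C4-O7 drops to a single bond, C4 bears a hydrogen and the new hydroxyl group of O7 and the former H8, and C6 bears the amino group and a hydrogen.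

Both barriers count from the minimum at the reactant end of the path, at B3LYP-D3(BJ)/def2-SVP, with geometries and harmonic frequencies of that level, as an ideal gas at 298.15 K and 1 atm; in this class one molecule passes through the saddle point. The Gibbs free energy of activation is the electronic barrier plus the changes in zero-point energy and thermal enthalpy, plus the entropy term, which is minus the temperature times the change in entropy. This step's barrier goes from 51.6 kcal/mol in electronic energy to 47.6 kcal/mol in free energy: by -4.0 kcal/mol. 162 of this class's steps give a median correction of -2.6 kcal/mol; their middle four fifths span -4.0 kcal/mol to -1.5 kcal/mol; the step told here lies at the lower end of that range. With only the electronic barrier of a further step in hand: take off 2.6 kcal/mol, keep 1.4 kcal/mol as margin; at least four of five counted steps lay inside. For this step the median correction gives 49.0 kcal/mol, the computed barrier 47.6 kcal/mol: a gap of 1.4 kcal/mol, inside the margin.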